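Which bonds have to be made and broken in `C[C:8]#[N+:7][N-:6][C:5](c1ccc(Cl)cc1)=[C:3](C)[CH3:4]>>C/[CH:8]=[N:7]/[N:6]=[C:5](/c1ccc(Cl)cc1)[C:3](C)=[CH2:4]`?

One bond has to be made, H4-C8, and one has to be broken, H4-C4. The step drawn here, read from left to right, is a [1,6] shift of hydrogen from a methyl group, cis to the dipole on the far carbon of the vinyl group, to the nitrile carbon of an N-vinyl nitrile imine, giving an azine. This shift is one of two rival steps of this nitrile imine, and this calculation does not show it to beat the other, ring closure to a 4H-pyrazole.

Let us walk along the reactant from the carbon that gives up its hydrogen. C4 is a methyl carbon with three hydrogens, H4 among them, and it sits on C3. C3 bears a second methyl group and is joined by a double bond to C5. C5 carries a para-chlorophenyl group and is bonded to N6, the atom with the formal negative charge. N6 is bonded to N7, the atom with the formal positive charge. N7 is drawn with a triple bond to C8, and C8 carries a methyl group.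

Now the product. H4 passes from C4 to C8, and C8 then bears one hydrogen and its methyl group. C4 is left as a methylene end with two hydrogens. The azine is drawn with neither of the two formal charges of the reactant. C4-C3 rises to a double bond. C3-C5 drops to a single bond. C5-N6 rises to a double bond. N7-C8 is a triple bond in the reactant and a double bond in the product.

Each barrier stands above the reactant at its lowest located minimum; one level serves throughout, B3LYP-D3(BJ)/def2-SVP, and the energies are electronic; nothing was optimised in a solvent model: the gas-phase geometries are kept, and the energy in such a model is computed on them as they are. In the gas phase this step's barrier is 22.4 kcal/mol; in a conductor-like polarizable continuum model of toluene it is 21.9 kcal/mol, a shift of -0.5 kcal/mol with the change of medium. In the class as counted, 99 steps, eight of ten shifts lie from -0.5 kcal/mol to -0.1 kcal/mol, around a median of -0.3 kcal/mol; this step is one of the counted; it lies at the lower edge of that span. As for a further step of this class, take 0.3 kcal/mol off the value in the gas phase, and the result estimates that step's barrier in the conductor-like model of toluene; the margin on that is 0.2 kcal/mol, the span's greatest distance from the median; the margin tells how well the one medium's barrier can stand in for the other's, nothing on the continuum model's accuracy; the margin of this class is larger than half of its median shift (0.2 kcal/mol against 0.3 kcal/mol): in eight of ten counted steps the barrier shifts the same way, by -0.5 kcal/mol at one end and -0.1 kcal/mol at the other, so the class gives the direction and not the size. On the present step 22.4 kcal/mol less 0.3 kcal/mol comes out at 22.1 kcal/mol, while the conductor-like model of toluene gives 21.9 kcal/mol, and that leaves 0.2 kcal/mol, inside the margin; with nothing taken off the gap would be 0.5 kcal/mol.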